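A: One hydroxy ketone, `C=C(C)[C:4](=[O:10])[CH2:2][CH2:3][OH:6]`, and one hydrogen, H3, that can go to the carbonyl carbon C4 in two ways: what does each way ask of the other bonds, and how high is each saddle point?

B: Draw the fork for me.

A: Channel 1 is `C=C(C)[C:4](=O)[CH2:2][CH2:3]O>>O[CH:3]=[CH2:2].C=C(C)[CH:4]=O`. H3 sits on C3, the carbon that bears the hydroxyl group. C4-H3 forms, C3-H3 breaks and C2-C4 breaks. The products are two molecules, `[CH2:2]=[CH:3]O` and `C=C(C)[CH:4]=O`. The reacting atoms C4, C2, C3 and H3 make a ring of four at the transition state.

B: And the other?

A: Channel 2 is `C=C(C)[C:4](C[CH2:3][OH:6])=[O:10]>>C=C(C)[CH:4](C[CH:3]=[O:6])[OH:10]`. Here the carbon chain stays whole. C4-H3 forms and C3-H3 breaks as in channel 1, and the hydroxyl hydrogen H6 changes oxygen: O10-H6 forms, O6-H6 breaks. C3-O6 rises to a double bond, C4-O10 drops to a single bond. The product is one molecule, `C=C(C)C(O)CC=O`, and the ring of reacting atoms has six members.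

B: So the shared event is the shift of H3 between two carbons. Where does H3 stand in each saddle point?

A: For the four-membered ring, the optimised structure has C4-H3 at 1.25 Å and C3-H3 at 1.68 Å and C2-C4 at 1.69 Å at the transition state of channel 1.

B: Which carbon holds H3 closer there?

A: On those two distances, C3-H3 at the transition state of channel 1, 1.68 Å, is longer than C4-H3, 1.25 Å.

B: Lengths of unlike bonds are awkward to compare. How far has each bond changed?

A: A definition is needed: by bond order is meant the Wiberg bond order in the IAO basis, at B3LYP-D3(BJ)/def2-SVP on the data set's geometries. With that, C3-H3 is further along than C2-C4 at the transition state of channel 1, and at the transition state of channel 1, C2-C4 is less advanced than C4-H3. Over the whole set, the three forming and breaking bonds have made 56% of their change in bond order on average at the transition state of channel 1.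

B: Now the six-membered ring.

A: Its saddle point shows C4-H3 at 1.59 Å and O10-H6 at 1.04 Å and C3-H3 at 1.37 Å and O6-H6 at 1.55 Å at the transition state of channel 2.

B: Two hydrogens are involved there. How do the oxygen-bound one and the carbon-bound one compare?

A: For the two bonds of H6, O6-H6 and O10-H6 are about equally far along at the transition state of channel 2. Set against the bonds of H3, at the transition state of channel 2, O10-H6 is further along than C4-H3, and at the transition state of channel 2, C3-H3 is less advanced than O6-H6.

B: And the average?

A: In the calculation, the four forming and breaking bonds have made 59% of their change in bond order on average at the transition state of channel 2. As to position, the transition state is central in both channels.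

B: Which of the two is the more even in its bond changes?

A: By that index, the synchronicity at the transition state of channel 2, 0.79, is larger than that at the transition state of channel 1, 0.72.

B: Then the energies. On what footing?

A: The convention: what follows is electronic energy at B3LYP-D3/TZVP in the gas phase wherever nothing else is named, with each barrier counted from the reactant as the data set optimised it on its own. The energies are the RGD1 data set's own, at B3LYP-D3/TZVP; the set assigned each saddle point to its reaction with a trained classifier and reports no path followed from any of them at a DFT level; bond orders and charges are ours, at B3LYP-D3(BJ)/def2-SVP on the data set's geometries.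

B: How do the product sides stand?

A: For the two product sides, the reaction energy in electronic energy at B3LYP-D3/TZVP in the gas phase (between the molecules of the two sides, each as the data set optimised it on its own) on channel 1, 25.0 kcal/mol, is higher than that on channel 2, 8.6 kcal/mol.

B: And the saddle points?

A: Computed for both, going from channel 1 to channel 2 lowers the barrier in electronic energy at B3LYP-D3/TZVP in the gas phase (above the reactant as the data set optimised it on its own) by 18.1 kcal/mol, from 77.5 kcal/mol to 59.4 kcal/mol. As a verdict, channel 2 has the lower barrier of the two channels told here.

B: Back to the shared bond. How does C4-H3 differ between the two saddle points?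

A: Side by side, C4-H3 at the transition state of channel 2, 1.59 Å, is longer than that bond at the transition state of channel 1, 1.25 Å.

B: Does that distance go along with the barrier here?

A: In this pair the lower barrier in electronic energy at B3LYP-D3/TZVP in the gas phase goes with the longer C4-H3 distance at the transition state.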